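The bonds to be made in `C[CH:6]=[C:4]=O.O=[C:1]=[CH:7]F>>C[C@H:6]1[C:4](=O)[C@H:7](F)[C:1]1=O` are C6-C1 and C4-C7; C6-C4 drops to a single bond, and C7-C1 drops to a single bond. As drawn, from left to right, this step is a [2+2] cycloaddition of two ketenes to a cyclobutane-1,3-dione. One reactant is methylketene. Its central carbon, C4, is doubly bonded to an oxygen and to C6, and C6 carries a methyl group and one hydrogen. The other reactant is fluoroketene. Its central carbon, C1, is doubly bonded to an oxygen and to C7, and C7 carries a fluorine atom and one hydrogen. Each molecule therefore brings a pair of adjacent carbons into the reaction, one that bears oxygen and one that bears a substituent. The new bonds link the two molecules at both of these pairs: C6-C1 joins the methyl-bearing carbon of methylketene to the oxygen-bearing carbon of fluoroketene, and C4-C7 joins the oxygen-bearing carbon of methylketene to the fluorine-bearing carbon of fluoroketene. Between reactants and product, the methyl group, the fluorine atom and both oxygens stay on the carbons that bore them. What is new in the product is a four-membered carbon ring, with C6, C4, C7 and C1 running round it. C4 and C1 are now ring carbons of two carbonyl groups, each flanked by C6 and C7. C6 now bears a methyl group, one hydrogen and two ring bonds; C7 bears a fluorine atom, one hydrogen and two ring bonds; and each of these two carbons is drawn with a defined configuration. The geometries come from B3LYP-D3(BJ)/def2-SVP; the barriers, electronic energies in the gas phase, count from the separated molecules. At B3LYP/def2-SVP this step's barrier is 9.2 kcal/mol, at B3LYP-D3(BJ)/def2-SVP 4.3 kcal/mol: a move by -4.9 kcal/mol. Over 99 steps of the class, computed alike, that change has a median of -6.1 kcal/mol; its middle eight tenths run from -8.0 kcal/mol to -4.8 kcal/mol: this step lies inside that span. A next step of this class computed alike: its barrier at B3LYP/def2-SVP plus the class's median, give or take 1.9 kcal/mol, is what to expect at B3LYP-D3(BJ)/def2-SVP: it held in eight of ten or more of these steps. For this step the sum is 3.1 kcal/mol and the barrier at B3LYP-D3(BJ)/def2-SVP 4.3 kcal/mol: 1.2 kcal/mol apart, within the allowance; with nothing added the two barriers lie 4.9 kcal/mol apart; this step is one of the 99 steps counted.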